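Notes to self on the amino-group shift in `[H]/[N:8]=[C:2](/C)NN/[C:5]([NH2:1])=N/[H]`, which gives `[H]/N=C1/NNC(C)(N)N1`.

Seeing the two structures, the forecaster thought of two amidine units that trade a substituent across the hydrazine link. The drawn change is this. The amino nitrogen N1 sits on C5 in the reactant and on C2 in the product, so C5-N1 breaks and C2-N1 forms. The imine nitrogen N8, attached to the methyl-bearing C2, ends up bonded to C5 as well, so C5-N8 forms and a five-membered ring closes. C5 keeps its exocyclic imine. C2 carries the methyl group, the amino group and two ring nitrogens in the product. Labelled reaction for later: `[H]/N=[C:5](/NN/[C:2](C)=[N:8]\[H])[NH2:1]>>[H]/N=[C:5]1/NN[C:2](C)([NH2:1])[NH:8]1`.

The forecaster reasoned that N1 would have to bridge two carbons while N8 attacks one of them. It reasoned that the conjugation of both amidine units would be given up at the transition state, and that the new ring bonds would not yet pay for this. It thought the methyl group would make C2 less inviting to the incoming nitrogen. The forecaster concluded that the barrier should lie above that of a plain addition or ring closure.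

For the geometry, the forecaster argued that the two events at C5 should go hand in hand, because that carbon would need to keep a sensible electron count. It expected the bond from C5 to the leaving nitrogen to be stretched but not severed, and it expected the bond from C5 to the arriving nitrogen to be developed to a like degree. The forecaster judged that making and breaking would be about midway and that the reaction would be close to thermoneutral. From this it inferred that the transition state should sit in the middle of the path.

Now the calculation, item by item. The reacting atoms C2, N1, C5 and N8 form a ring of four atoms at the saddle point. Start with the bond that breaks. The optimised reactant has C5-N1 at 1.38 Å at the reactant end of the path, and the saddle point has C5-N1 at 1.65 Å at the transition state. For this bond, the forecast of 1.95 Å for C5-N1 is 0.30 Å longer than the calculated value.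

Next the ring-closing contact. The same structure shows C5-N8 at 2.07 Å, against C5-N8 at 1.40 Å at the product end of the path. The blind forecast of 1.90 Å for C5-N8 at the transition state is 0.17 Å shorter than the calculated value.

The third bond, for completeness, appears as C2-N1 at 1.55 Å.

How far has each bond come? A convention to fix: by bond order is meant the Wiberg bond order in the IAO basis, by charge the IAO charge, at B3LYP-D3(BJ)/def2-SVP. With that, C2-N1 stands at 78% of its change in bond order at the transition state, and C5-N8 stands at 34% of its change in bond order. Also worth noting, C5-N1 stands at 43% of its change in bond order. As a summary figure, the three forming and breaking bonds have made 52% of their change in bond order on average. On where the saddle point sits, the blind forecast that the transition state would be central holds: the transition state is central.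

A side note on sequence: along the path C2-N1 changes before C5-N8, and the path has a single stage.

Charges, reactant beside saddle point. N8 goes from -0.49 e on N8 at the reactant end of the path to -0.68 e on N8 at the transition state. N1 goes from -0.51 e on N1 at the reactant end of the path to -0.32 e on N1 at the transition state.

Energies come at the end. Convention: unless something else is named, an energy here is an electronic energy at M06-2X/def2-TZVP on geometries from B3LYP-D3(BJ)/def2-SVP in the gas phase, and a barrier is counted from the minimum at the reactant end of the path. The two ends of the path are linked by a reaction energy of 0.6 kcal/mol in electronic energy between the minima at the two ends of the path at M06-2X/def2-TZVP//B3LYP-D3(BJ)/def2-SVP in the gas phase. For the climb, two other levels as a check. One finds a barrier of 74.8 kcal/mol in electronic energy above the minimum at the reactant end of the path at B3LYP-D3(BJ)/def2-SVP in the gas phase. Another finds a barrier of 71.3 kcal/mol in electronic energy above the minimum at the reactant end of the path at ωB97M-V/def2-TZVP//B3LYP-D3(BJ)/def2-SVP in the gas phase. The value to keep in mind is a barrier of 73.3 kcal/mol in electronic energy above the minimum at the reactant end of the path at M06-2X/def2-TZVP//B3LYP-D3(BJ)/def2-SVP in the gas phase. Set against it, the blind forecast of 49.0 kcal/mol for the barrier in electronic energy above the minimum at the reactant end of the path at M06-2X/def2-TZVP//B3LYP-D3(BJ)/def2-SVP in the gas phase lies 24.3 kcal/mol under the calculated value.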